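Notes to self on the ring closure between `CC[C:9](C)=[N+:5]=[N-:1]` and `[CH2:8]=[CH:3]C=O`.

The ring in which everything happens has five atoms: C9, N5 and N1 from the diazo compound, C8 and C3 from the enal. Going round it: C9, N5, N1, C8, C3 and back to C9. With labels the reaction is `CC[C:9](C)=[N+:5]=[N-:1].O=C[CH:3]=[CH2:8]>>CC[C@:9]1(C)[N:5]=[N:1][CH2:8][C@H:3]1C=O`. In `CC[C:9](C)=[N+:5]=[N-:1]` C9 carries an ethyl and a methyl group and is drawn with a double bond to N5, which has the formal positive charge; the terminal N1 has the formal negative charge. In `O=C[CH:3]=[CH2:8]` C8 is the methylene end of the alkene and C3 is the carbon that bears the aldehyde group.

What has to change, read off the drawings. Two bonds form: C9-C3 is a new bond between the two substituted carbons, and N1-C8 is a new bond between the terminal nitrogen and the methylene end. C9-N5 drops to a single bond. C3-C8 drops to a single bond as well. The product `CC[C@:9]1(C)[N:5]=[N:1][CH2:8][C@H:3]1C=O` is a five-membered ring with a nitrogen-nitrogen double bond, and both C9 and C3 are stereocentres in it. The calculated saddle point has the enal in its s-trans shape.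

Questions I want answered while walking along the path. Is there one stage or are there several? Where on the path does the transition state lie? How long are the two forming bonds there, and what are their bond orders? How high is the barrier? Where does each new bond reach the midpoint of its change?

Conventions, so I do not mix things up later: unless something else is named, an energy here is an electronic energy at B3LYP-D3(BJ)/def2-SVP in the gas phase, and a barrier is counted from the complex of the two partners. Also, the bond orders are of Wiberg's kind, in the IAO basis.

On the overall shape, the path runs in one stage. That leaves one saddle point to locate, and the transition state lies at 46% of the stretch of the path in which the bonds change. Judged by how far the bond changes have come, the transition state is early.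

Now to the molecule at that place. The things to look at are the two gaps across the five-atom ring and the energy: at 46% of the stretch of the path in which the bonds change the electronic energy at B3LYP-D3(BJ)/def2-SVP in the gas phase is 11.9 kcal/mol above the complex of the two partners, with C9-C3 at 2.33 Å (bond order 0.29), N1-C8 at 2.09 Å (0.41). For the barrier itself the geometry level yields a barrier in electronic energy above the complex of the two partners at B3LYP-D3(BJ)/def2-SVP in the gas phase that comes to 11.9 kcal/mol. The single point on the same geometry returns a barrier in electronic energy above the complex of the two partners at ωB97M-V/def2-TZVP//B3LYP-D3(BJ)/def2-SVP in the gas phase that comes to 12.5 kcal/mol.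

Next question: where along the path does each new bond pass its midpoint? For the carbon-carbon contact, C9-C3 reaches half of its change at 60% of the stretch of the path in which the bonds change. For the nitrogen-carbon contact, N1-C8 reaches half of its change at 53% of that stretch.

Last stop is the product end. What to check there is whether the two contacts have reached the lengths of ordinary single bonds, what bond orders go with them, and where the energy stands relative to the complex: at 96% of the stretch of the path in which the bonds change the electronic energy at B3LYP-D3(BJ)/def2-SVP in the gas phase is 15.2 kcal/mol below the complex of the two partners, with C9-C3 at 1.76 Å (bond order 0.84), N1-C8 at 1.55 Å (0.94).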